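Take the reaction as drawn, and read off which groups sit on the reacting atoms: `CO[CH:7]=[C:9]=O.CC(C)[CH:1]=[C:4]=O>>CO[C@H:7]1[C:9](=O)[C@H:1](C(C)C)[C:4]1=O`. The step drawn here, read from left to right, is a [2+2] cycloaddition of two ketenes to a cyclobutane-1,3-dione.

What do you see on the left? Two ketenes, methoxyketene and isopropylketene. In methoxyketene, C7 carries a methoxy group, attached through its oxygen, and one hydrogen. C7 is doubly bonded to C9, and C9 is doubly bonded to its own oxygen, with nothing else on it. And the partner? It is built the same way. C1 carries an isopropyl group, attached through the central carbon of that group, and one hydrogen. C1 is doubly bonded to C4, and C4 is doubly bonded to its oxygen. You are looking at two substituted carbons, C7 and C1, and two carbonyl carbons, C9 and C4, which bear neither hydrogen nor substituent.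

Which bonds change? Pair the atoms across the two molecules. C7-C4 forms, joining the methoxy-bearing carbon of one ketene to the carbonyl carbon of the other. C9-C1 forms, joining the carbonyl carbon of methoxyketene to the isopropyl-bearing carbon of its partner. Two bonds form, then, and none breaks. C7-C9 drops to a single bond, and C1-C4 drops to a single bond. Each oxygen stays doubly bonded to its carbon.

What is new in the product? A four-membered ring of carbon atoms. Its two carbonyl carbons, C9 and C4, alternate around it with C7 and C1, each of these now a stereocentre that bears its substituent and its hydrogen.

B3LYP-D3(BJ)/def2-SVP for energies, geometries and harmonic frequencies alike, ideal gases at 298.15 K and 1 atm each; in this class two molecules meet at the saddle point, and barriers count from the separated molecules. The Gibbs free energy of activation is the electronic barrier plus the changes in zero-point energy and thermal enthalpy, plus the entropy term, which is minus the temperature times the change in entropy. In electronic energy 12.2 kcal/mol, in free energy 25.4 kcal/mol: this reaction's correction comes to +13.2 kcal/mol. The entropy term alone comes to +12.5 kcal/mol: at the saddle point two molecules move as one unit, and free motion has turned into vibration. 99 reactions of the class are counted: their median correction is +13.8 kcal/mol, and four of five run from +12.9 kcal/mol to +14.7 kcal/mol; here it lies inside that range. For a further reaction of the class: its electronic barrier plus 13.8 kcal/mol, margin 0.9 kcal/mol: enough in at least four of five counted reactions. Here: 12.2 kcal/mol plus 13.8 kcal/mol makes 26.0 kcal/mol, against 25.4 kcal/mol computed: 0.6 kcal/mol apart, inside the margin.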